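`COC(=O)c1ccc([C:6](=[CH2:9])[N-:2][N+:3]#[C:8]C)cc1`

In the reactant, C6 carries a benzene ring with a methyl ester group in the para position, and C8 carries a methyl group: `COC(=O)c1ccc([C:6](=[CH2:9])[N-:2][N+:3]#[C:8]C)cc1>>COC(=O)c1ccc([C:6]2=[N:2][N:3]=[C:8](C)[CH2:9]2)cc1`. The step drawn here, read from left to right, is a 1,5-electrocyclisation of an N-vinyl nitrile imine. The reactant is a neutral molecule with an open chain of five reacting atoms: C9, C6, N2, N3 and C8. C9 is a terminal methylene carbon with two hydrogens, joined to C6 by a double bond. C6 bears the aryl ring and is joined to N2 by a single bond. N2 carries a formal negative charge, and its neighbours are C6 and N3. N3 carries a formal positive charge and is triply bonded to C8. C8, the other end of the chain, bears the methyl group and has no hydrogen. The two formal charges sit on adjacent nitrogen atoms and cancel. The ester group lies outside the chain and is untouched by the bond changes as drawn. The step joins the two ends of the chain: C8-C9 forms, and no drawn bond breaks. C6-C9 drops to a single bond, N2-C6 rises to a double bond, and C8-N3, triple in the reactant, becomes a double bond. N2-N3 is drawn as a single bond on both sides. The product is a neutral five-membered ring of three carbons and two adjacent nitrogens, closed by the new C8-C9 bond. C9 is now a ring methylene between C6 and C8, and N2 and N3 bear no formal charge. Electronic energies in the gas phase, barriers from the reactant at its lowest located minimum; both levels on geometries from B3LYP-D3(BJ)/def2-SVP. The barrier of this step: 17.2 kcal/mol at B3LYP-D3(BJ)/def2-SVP; 14.3 kcal/mol at ωB97M-V/def2-TZVP; the move, -2.9 kcal/mol. Over 100 steps of the class, computed alike, that change has a median of -3.4 kcal/mol; its middle eight tenths run from -4.6 kcal/mol to -2.9 kcal/mol: this step lies at the upper edge of that span. The barrier at B3LYP-D3(BJ)/def2-SVP with the class's median added came within 1.2 kcal/mol of the barrier at ωB97M-V/def2-TZVP in eight of ten or more of these steps: allow for as much on a next step of the class. This step's own sum, 13.8 kcal/mol, misses its barrier at ωB97M-V/def2-TZVP by 0.5 kcal/mol: within the allowance; taken as it is, the barrier at B3LYP-D3(BJ)/def2-SVP misses that at ωB97M-V/def2-TZVP by 2.9 kcal/mol; this step is itself among the 100 steps counted.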